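In `C[O:3][C:2](C)(N)[CH2:1][CH2:5]C>>C[C:2](N)=[CH2:1].C[O:3][CH2:5]C`, C5-O3 has to be made, and C5-C1 and O3-C2 have to be broken: what exactly happens in this step, and how far is its barrier corrected?

The steps classed with this one are steps that start from one molecule, taken from two public data sets and computed anew; they share one pattern of bonds with it: a carbon-oxygen bond forms, a carbon-carbon bond breaks, a carbon-oxygen bond breaks and a carbon-carbon single bond becomes a double bond. Of a structure only the changing bonds, and which of them have an atom in common, decide on membership; 10 non-hydrogen atoms is the largest member's size.

Take the reactant, `C[CH2:5][CH2:1][C:2](C)(N)[O:3]C`, which is one open-chain molecule. C2 carries four groups: a methyl group, an amino group, the methoxy group through O3, and a propyl chain through C1. In that chain C1 and C5 are methylene carbons, and C5 bears the terminal methyl group. O3 also bears a methyl group. At the saddle point C1, C2, O3 and C5 form a ring of four atoms. C5, with its methyl group, passes from C1 to O3, and C2-C1 rises to a double bond. Two molecules result. The first, `[CH2:1]=[C:2](C)N`, is an enamine: C2 now bears the amino group and the methyl group and is double-bonded to C1, a methylene end. The second, `C[CH2:5][O:3]C`, is ethyl methyl ether: O3 now bears an ethyl group, attached through C5.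

The two barriers are taken from the minimum at the reactant end of the path; one level serves throughout, B3LYP-D3(BJ)/def2-SVP in the gas phase, for geometries and harmonic frequencies too; in this class one molecule passes through the saddle point. Vibrations keep half a quantum each even at absolute zero: the zero-point energy; its change on the way to the saddle point goes into the barrier. This step's barrier goes from 95.8 kcal/mol in electronic energy to 90.9 kcal/mol with zero-point energy: by -4.9 kcal/mol. 325 of this class's steps give a median correction of -3.1 kcal/mol; their middle four fifths span -4.3 kcal/mol to -2.0 kcal/mol; the step told here lies under that range. Taking 3.1 kcal/mol off the electronic barrier of each of these steps gave the one with zero-point energy to within 1.2 kcal/mol in at least four cases in five: the margin to keep. Here: 92.7 kcal/mol with the median correction, 90.9 kcal/mol by the calculation: 1.8 kcal/mol apart, outside the margin. For steps much like this one the more reliable ωB97M-V/def2-TZVP puts the electronic barrier about 8 kcal/mol higher than B3LYP-D3(BJ)/def2-SVP does, which would make it about 104 kcal/mol for this step.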